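As drawn, `C[C:7]([CH:1]=[CH2:5])=[CH2:9].C[CH:8]=[S:3]>>C[C:7]1=[CH:1][CH2:5][S:3][C@@H:8](C)[CH2:9]1` puts a methyl group on C7, an inner carbon of the diene, and another methyl group on C8, the thiocarbonyl carbon, which also carries one hydrogen. The reacting ends C5 and C9 are methylene carbons and carry no group. Sulfur, S3, has only C8 as its neighbour.

Two new bonds are needed: C9-C8 forms and C5-S3 forms. C7-C1 rises to a double bond. C9-C7 drops to a single bond, C1-C5 drops to a single bond and C8-S3 drops to a single bond. The product holds a ring of six atoms with sulfur in it, and both methyl groups stay where they were drawn.

The step drawn here, read from left to right, is a hetero-Diels-Alder reaction of a diene with a thiocarbonyl compound.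

Which structures do the energies belong to? The saddle point and the minima on both sides were optimised at B3LYP-D3(BJ)/def2-SVP in gas phase, and every other level here is a single point on those structures. At the saddle point the reacting atoms form a ring of six atoms, and the transition state is exo, with methyl as the reference group.

What number does each level give for the barrier on these structures? Unless something else is named, an energy here is an electronic energy at B3LYP-D3(BJ)/def2-SVP in the gas phase, and a barrier is counted from the separated molecules. On that footing the step has a barrier of 5.1 kcal/mol in electronic energy above the separated molecules at B3LYP-D3(BJ)/def2-SVP in the gas phase. The first single point brings a barrier of 13.5 kcal/mol in electronic energy above the separated molecules at B3LYP/def2-SVP//B3LYP-D3(BJ)/def2-SVP in the gas phase. The second brings a barrier of 9.0 kcal/mol in electronic energy above the separated molecules at M06-2X/6-311+G(d,p)//B3LYP-D3(BJ)/def2-SVP in the gas phase. The third brings a barrier of 10.3 kcal/mol in electronic energy above the separated molecules at M06-2X/def2-TZVP//B3LYP-D3(BJ)/def2-SVP in the gas phase. The series closes with a barrier of 5.5 kcal/mol in electronic energy above the separated molecules at PBE0-D3(BJ)/def2-TZVP//B3LYP-D3(BJ)/def2-SVP in the gas phase.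

Now the two ends of the step: what separates the relaxed reactants from the product? The geometry's own level assigns a reaction energy of -41.8 kcal/mol in electronic energy between the separate, relaxed molecules of the two sides at B3LYP-D3(BJ)/def2-SVP in the gas phase. The first single point brings a reaction energy of -34.7 kcal/mol in electronic energy between the separate, relaxed molecules of the two sides at B3LYP/def2-SVP//B3LYP-D3(BJ)/def2-SVP in the gas phase. Next comes a reaction energy of -43.3 kcal/mol in electronic energy between the separate, relaxed molecules of the two sides at M06-2X/6-311+G(d,p)//B3LYP-D3(BJ)/def2-SVP in the gas phase. Then comes a reaction energy of -42.4 kcal/mol in electronic energy between the separate, relaxed molecules of the two sides at M06-2X/def2-TZVP//B3LYP-D3(BJ)/def2-SVP in the gas phase. The series closes with a reaction energy of -47.9 kcal/mol in electronic energy between the separate, relaxed molecules of the two sides at PBE0-D3(BJ)/def2-TZVP//B3LYP-D3(BJ)/def2-SVP in the gas phase.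

One question remains: how far does the barrier at each single point lie from the barrier at the level that found the geometry? Taking the levels in the same order, going from B3LYP-D3(BJ)/def2-SVP to B3LYP/def2-SVP//B3LYP-D3(BJ)/def2-SVP, in electronic energy in the gas phase, raises the barrier, counted from the separated molecules, by 8.4 kcal/mol. Next, going from B3LYP-D3(BJ)/def2-SVP to M06-2X/6-311+G(d,p)//B3LYP-D3(BJ)/def2-SVP, in electronic energy in the gas phase, raises the barrier, counted from the separated molecules, by 3.9 kcal/mol. Then, going from B3LYP-D3(BJ)/def2-SVP to M06-2X/def2-TZVP//B3LYP-D3(BJ)/def2-SVP, in electronic energy in the gas phase, raises the barrier, counted from the separated molecules, by 5.2 kcal/mol. Finally, going from B3LYP-D3(BJ)/def2-SVP to PBE0-D3(BJ)/def2-TZVP//B3LYP-D3(BJ)/def2-SVP, in electronic energy in the gas phase, moves the barrier, counted from the separated molecules, by 0.4 kcal/mol, which counts as about the same.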